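`C[N:4]([CH3:1])[CH2:7][N:5](C)C`

Let us begin with what stays the same in both reactions. On the board we have the methylene carbon C7 bridging two nitrogens, N4 and N5. N5 carries two methyl groups throughout, and N4 carries the methyl carbon C1 that is going to move. In the step, C1 travels from N4 to N5: C1-N5 forms, C1-N4 breaks, C7-N5 breaks, and C7-N4 rises to a double bond. At the transition state the reacting atoms C1, N4, C7 and N5 form a ring of four atoms. One product is `C[N:5](C)[CH3:1]` in both cases.

Now the one change. The methyl member `C[N:4]([CH3:1])[CH2:7][N:5](C)C` has a methyl group as the remaining substituent on N4, and the isopropenyl member `C=C(C)[N:4]([CH3:1])[CH2:7][N:5](C)C` has an isopropenyl group there, ending up in `[CH2:7]=[N:4]C(=C)C`. The varied group stands directly on a reacting atom, the nitrogen that loses C1 and ends doubly bonded to C7. What does this swap do to the barrier? What happens at the bonds around N4, and what happens at N5?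

We take the barrier to begin with, and energies are given in electronic energy at ωB97M-V/def2-TZVP//B3LYP-D3(BJ)/def2-SVP in the gas phase, unless something else is named, and a barrier is counted from the minimum at the reactant end of the path. Going from the methyl member to the isopropenyl member lowers the barrier in electronic energy above the minimum at the reactant end of the path at ωB97M-V/def2-TZVP//B3LYP-D3(BJ)/def2-SVP in the gas phase by 5.4 kcal/mol, from 88.6 kcal/mol to 83.2 kcal/mol.

Let us turn to the two transition states, where charges are IAO charges and bond orders are Wiberg bond orders in the IAO basis, at B3LYP-D3(BJ)/def2-SVP. The transition state is early in both members. The varied group sits on N4, and the bond to ask about at that atom is C1-N4: C1-N4 at the transition state of the methyl member, 2.21 Å, and that bond at the transition state of the isopropenyl member, 2.21 Å, are about the same. Then we look at the new bond on the other nitrogen, where C1-N5 at the transition state of the isopropenyl member, 2.05 Å, is longer than that bond at the transition state of the methyl member, 2.00 Å. What about the remaining bond at N5? C7-N5 at the transition state of the methyl member, 1.52 Å, and N5-C7 at the transition state of the isopropenyl member, 1.50 Å, are about the same.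

How do the bonds stand within each member? At the transition state of the methyl member, C7-N5 is less advanced than C1-N5, and C1-N4 is further along than C7-N5 at the transition state of the methyl member. In the other structure, C1-N5 is further along than N5-C7 at the transition state of the isopropenyl member, and C1-N4 is further along than N5-C7 at the transition state of the isopropenyl member.

What about the charges, again starting on the nitrogen with the varied group? The charge on N4 at the transition state of the methyl member, -0.47 e, is more negative than that at the transition state of the isopropenyl member, -0.40 e. For the moving carbon, the charge on C1 at the transition state of the methyl member, -0.28 e, and that at the transition state of the isopropenyl member, -0.27 e, are about the same. On the bridging carbon, the charge on C7 at the transition state of the methyl member, -0.02 e, and that at the transition state of the isopropenyl member, -0.03 e, are about the same, and on the receiving nitrogen, the charge on N5 at the transition state of the methyl member, -0.09 e, and that at the transition state of the isopropenyl member, -0.09 e, are about the same.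

Where does each step end? The reaction energy in electronic energy between the minima at the two ends of the path at ωB97M-V/def2-TZVP//B3LYP-D3(BJ)/def2-SVP in the gas phase for the methyl member, 12.4 kcal/mol, is lower than that for the isopropenyl member, 17.4 kcal/mol.

Let us finish with one more pair of barriers. The methyl member has an 86.7 kcal/mol barrier in electronic energy above the minimum at the reactant end of the path at B3LYP-D3(BJ)/def2-SVP in the gas phase for the methyl member. The isopropenyl member has an 80.5 kcal/mol barrier in electronic energy above the minimum at the reactant end of the path at B3LYP-D3(BJ)/def2-SVP in the gas phase for the isopropenyl member.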